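The methyl member: `C1C[N+:2]([O-:7])=[CH:4]C1.C/[CH:3]=[CH:6]/C>>C[C@@H:3]1[C@@H:4]2CCC[N:2]2[O:7][C@H:6]1C`. The trifluoromethyl member: `C1C[N+:2]([O-:7])=[CH:4]C1.C/[CH:3]=[CH:6]/C(F)(F)F>>C[C@H:3]1[C@H:4]2CCC[N:2]2[O:7][C@@H:6]1C(F)(F)F`.

The pair shown is made of two reactions of a single class: each time, from left to right as drawn, a 1,3-dipolar cycloaddition of a nitrone to an alkene.

The two reactions differ at one position: C6 carries a methyl group in the methyl member and a trifluoromethyl group in the trifluoromethyl member, with three fluorine atoms standing where the methyl member has three hydrogen atoms. On the left-hand side of each reaction stand two separate molecules. One is the cyclic nitrone, a five-membered ring of N2, C4 and three methylene carbons, with a double bond C4-N2, a positive formal charge on N2 and a negative formal charge on O7, which is attached to N2. The other is an open-chain alkene with the double bond C3-C6. On the right-hand side of each reaction stands one molecule, and neither N2 nor O7 carries a formal charge there. Two bonds form: C4-C3 and O7-C6. C4-N2 drops to a single bond, and C3-C6 drops to a single bond. The new ring holds N2, O7, C6, C3 and C4, five atoms, and it shares C4-N2 with the ring of the nitrone. The changed group is bonded to C6 on each side: on the left-hand side to a carbon of the double bond, on the right-hand side to the ring carbon that carries the new bond to O7.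

Lower means further towards the negative; at 1.0 kcal/mol or less apart, two reaction energies are too close to call; for both members the reaction energy is taken between the separate, relaxed molecules of the two sides, right-hand side less left-hand side; structures are not part of the comparison: reactants and products are those optimised at B3LYP-D3(BJ)/def2-SVP for both levels; what is compared throughout is the electronic reaction energy in the gas phase.

The reaction energies at B3LYP-D3(BJ)/def2-SVP are -28.3 kcal/mol (the methyl member) and -27.8 kcal/mol (the trifluoromethyl member); the two differ by 0.5 kcal/mol: too close to call.

At B3LYP-D3(BJ)/def2-TZVP, -21.3 kcal/mol is computed as the reaction energy of the methyl member, -19.5 kcal/mol as that of the trifluoromethyl member; the difference comes to 1.8 kcal/mol, and the lower value belongs to the methyl member.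

The difference, the trifluoromethyl member's reaction energy less the methyl member's, is what a formal exchange would cost or give: the trifluoromethyl member's reaction forwards together with the methyl member's backwards.

The shifts from B3LYP-D3(BJ)/def2-SVP to B3LYP-D3(BJ)/def2-TZVP are +7.0 kcal/mol (the methyl member) and +8.3 kcal/mol (the trifluoromethyl member): the difference goes from +0.5 kcal/mol to +1.8 kcal/mol, a change of 1.3 kcal/mol.

From 654 reactions of this class 542 pairs were formed and counted: the median shift of a reaction energy is 7.4 kcal/mol in size, the median change of a difference 0.6 kcal/mol; eight in ten differences change by 1.2 kcal/mol or less; ranking is possible at B3LYP-D3(BJ)/def2-SVP for 389 pairs: at B3LYP-D3(BJ)/def2-TZVP the ranking comes out the same in 358, opposite in none, too close to call in 31; this pair was itself counted for the class.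

Given a further pair from this class, the difference at B3LYP-D3(BJ)/def2-SVP serves as the estimate at B3LYP-D3(BJ)/def2-TZVP, to within 1.2 kcal/mol eight times out of ten; the ranking is kept in 358 of 389 ranked pairs; a difference changes by 0.6 kcal/mol in the median, a reaction energy on its own shifts by 7.4 kcal/mol: at least twice as much; the 1.2 kcal/mol reflects how the differences scatter, not how accurate either level is.

In this pair the difference changes by 1.3 kcal/mol, outside the rule's 1.2 kcal/mol; no ranking can be given at B3LYP-D3(BJ)/def2-SVP; at B3LYP-D3(BJ)/def2-TZVP the methyl member is the lower.

How often such an estimate holds was counted on some computed cases of the class; for further cases it may hold less often.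

B3LYP-D3(BJ)/def2-TZVP puts the reaction energies too high: on the same geometries ωB97M-V/def2-TZVP gives -33.0 kcal/mol for the methyl member and -31.8 kcal/mol for the trifluoromethyl member.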